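How high is the climb when this ketene chain closes on itself into a ring? The step as drawn is `O=[C:3]=[CH:4]/[CH:7]=[CH:5]\[CH:2]=[CH:6]/c1ccccn1>>O=[C:3]1[CH:4]=[CH:7][CH:5]=[CH:2][C@H:6]1c1ccccn1`. As drawn, from left to right, this step is a six-electron ring closure of a dienylketene to a cyclohexa-2,4-dienone.

Walk along the chain from the oxygen. C3 is the central carbon of the ketene, double-bonded to oxygen and to C4. C4 is joined by a single bond to C7, C7 by a double bond to C5, C5 by a single bond to C2, and C2 by a double bond to C6. C6 is the far end of the chain and carries one hydrogen and a pyridine ring, attached through the ring carbon next to nitrogen. C3 bears no group besides its oxygen.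

The new bond is C3-C6. The drawn product has a six-membered ring of C3, C4, C7, C5, C2 and C6, with the oxygen still on C3. Nothing breaks outright. The rest of the change is a shift of double bonds: C3-C4, C7-C5 and C2-C6 each drop to a single bond, while C4-C7 and C5-C2 each rise to a double bond.

That leaves plain questions for the top of the climb. How close are the two ends of the chain there? How much of the new bond exists, and where do the five chain bonds stand? Does the charge on the two ends shift on the way up?

By bond order is meant the Wiberg bond order in the IAO basis, by charge the IAO charge, at B3LYP-D3(BJ)/def2-SVP. The calculation places the two chain ends at a C3-C6 distance of 2.28 Å at the transition state, against a C3-C6 distance of 1.55 Å at the product end of the path. In bond order the optimised saddle point has C3-C6 with a bond order of 0.27 at the transition state, and C3-C6 has covered 27% of the way to its product bond order. The three bonds drawn double in the chain stand as C3-C4 with a bond order of 1.43, C7-C5 with a bond order of 1.48 and C2-C6 with a bond order of 1.45. The two drawn single between them stand as C4-C7 with a bond order of 1.32 and C5-C2 with a bond order of 1.34.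

Charge at the two ends begins with C3 with a charge of 0.46 e at the reactant end of the path and C6 with a charge of -0.16 e. The same two atoms then show C3 with a charge of 0.41 e at the transition state and C6 with a charge of -0.21 e.

The saddle point is early, and the path has a single stage.

Now the height of the climb. What follows is free energy (low modes after Grimme, 1 M) at ωB97M-V/def2-TZVP on geometries from B3LYP-D3(BJ)/def2-SVP in the gas phase wherever nothing else is named, with each barrier counted from the minimum at the reactant end of the path. The open chain has to pass a barrier of 14.4 kcal/mol in free energy (low modes after Grimme, 1 M) above the minimum at the reactant end of the path at ωB97M-V/def2-TZVP//B3LYP-D3(BJ)/def2-SVP in the gas phase. And where does the step end? The ring comes out with a reaction energy of -25.3 kcal/mol in free energy (low modes after Grimme, 1 M) between the minima at the two ends of the path at ωB97M-V/def2-TZVP//B3LYP-D3(BJ)/def2-SVP in the gas phase.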